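Which groups sit on the reacting atoms? In `[H]/[N:7]=[C:9](\N)ON`, C9 carries an amino group and an aminooxy group and is double-bonded to N7; in `C[C:2](C)([NH2:8])[CH3:1]`, C2 carries three methyl groups, C1 among them, and the amino nitrogen N8. The products as drawn are `C[C:2](C)=[NH:8]` and `NO[C:9](N)([NH2:7])[CH3:1]`.

This step is classed by the bonds that change in it: a carbon-carbon bond forms, a hydrogen-nitrogen bond forms, a carbon-carbon bond breaks, a hydrogen-nitrogen bond breaks, a carbon-nitrogen single bond becomes a double bond and a carbon-nitrogen double bond becomes a single bond; the other members are steps that start from two molecules, taken from a public data set and computed anew, that share this pattern. In the steps of one class the same bonds change and the same ones share an atom; the members have at most 10 non-hydrogen atoms.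

What is each molecule? The partner that holds C9 is a neutral open chain with C9 as its one carbon atom: the three neighbours of C9 are two nitrogens and one oxygen, and N7 bears a single hydrogen. The partner that holds C2 is tert-butylamine; N8 bears two hydrogens, H8 one of them, and C1 is a methyl carbon.

Which bonds are lost, and which are new? C2-C1 breaks and N8-H8 breaks, both in the amine. C1-C9 forms and H8-N7 forms, both on the partner that holds C9.

What becomes of the two carbon-nitrogen links? C2-N8 rises to a double bond. C9-N7 drops to a single bond.

How are the reacting atoms connected at the saddle point? They form a ring of six atoms, running C1, C2, N8, H8, N7, C9 and back to C1.

What is new in the products? One is an imine: C2 now bears two methyl groups and a double bond to N8, and N8 bears one hydrogen. In the other, C9 has four single bonds: to the methyl group C1, to N7, which now bears two hydrogens, to the amino nitrogen and to the aminooxy oxygen.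

One level throughout, B3LYP-D3(BJ)/def2-SVP, geometries and harmonic frequencies included; 298.15 K, ideal gases at 1 atm each; in this class two molecules meet at the saddle point; each barrier is taken from the separated molecules. From electronic to Gibbs free energy a barrier adds three changes: zero-point energy, thermal enthalpy, and entropy times minus the temperature. The electronic barrier of this step, 73.2 kcal/mol, becomes 83.5 kcal/mol in free energy: the correction amounts to +10.3 kcal/mol. Taken alone the entropy term amounts to +12.7 kcal/mol; joining two freely moving molecules into one unit at the saddle point trades translation and rotation for vibration. Over 91 counted steps of the class: a median correction of +10.5 kcal/mol, +8.4 kcal/mol to +11.7 kcal/mol for four in five; this step's correction lies inside that range. A margin of 2.1 kcal/mol around the electronic barrier plus 10.5 kcal/mol took in at least four in five of these steps: keep it for a further step. The rule's answer for this step is 83.7 kcal/mol, the calculated barrier 83.5 kcal/mol; they part by 0.2 kcal/mol: inside the margin. B3LYP-D3(BJ)/def2-SVP puts this step's electronic barrier too low: on the same geometries ωB97M-V/def2-TZVP gives 84.2 kcal/mol.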